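The forecaster could see the two structures, the bonds that change, the level and the medium; it could see no number of the calculation. The step as drawn is `C[Si](C)(C)[C:7](C)=[N+:2]=[N-:4].Cl[C:8]#[CH:3]>>C[Si](C)(C)[C@:7]1(C)[N:2]=[N:4][C:8](Cl)=[CH:3]1`. As drawn, from left to right, this step is a 1,3-dipolar cycloaddition of a diazo compound to an alkyne. Partner A is `C[C:7](=[N+:2]=[N-:4])[Si](C)(C)C`, which bears N2, N4 and C7, and partner B is `[CH:3]#[C:8]Cl`, which bears C3 and C8.

What does the drawing itself settle? C7 bears the trimethylsilyl group and a methyl group, C8 bears the chlorine, and C3 bears a hydrogen. The new bonds are C7-C3 and N4-C8, C7-N2 drops to a single bond, and C3-C8 drops to a double bond. The product is a ring of five atoms: C7, N2, N4, C8 and C3.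

What should the saddle point look like? The forecaster reasoned that the groups on C7 made that carbon electron-rich and nucleophilic. It reasoned that the chlorine polarized the triple bond and left C3 as the more electron-poor end, a premise that is probably mistaken, since chlorine withdraws inductively from C8 and donates π density towards C3. On that premise it expected the attack of C7 on C3 to be the dominant interaction, so C7-C3 should be the shorter bond and N4-C8 the longer one.

How high should the barrier be, and where should the saddle point stand? The forecaster judged the diazo compound a fairly reactive partner. It thought the new quaternary centre at C7 and the weak activation of the alkyne would offset that reactivity. The forecaster reasoned that a strongly exothermic closure of the ring should have an early transition state, with both forming bonds still long. The forecaster guessed a figure for the barrier and for each of the two new bonds.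

Now the optimised saddle point, in which the reacting atoms form a ring of five atoms. It has a single imaginary frequency of 454i cm-1.

How long are the two new contacts there? The carbon-carbon contact comes out with C7-C3 measuring 2.28 Å at the transition state. The forecast of 2.25 Å for C7-C3 is 0.03 Å shorter than the calculated value and counts as a hit. For the nitrogen-carbon contact the calculation has N4-C8 measuring 2.32 Å. The forecast of 2.55 Å for N4-C8 is 0.23 Å longer than the calculated value. The closed ring has C7-C3 measuring 1.47 Å at the product end of the path and N4-C8 measuring 1.40 Å.

How far have the bonds come? The charges are IAO charges and the bond orders are of Wiberg's kind, in the IAO basis, at B3LYP-D3(BJ)/def2-SVP. The bond order of C7-C3 at the transition state, 0.28, and that of N4-C8, 0.24, are about the same. C7-C3 has covered 26% of the way to its product bond order at the transition state, and N4-C8 has covered 20% of the way to its product bond order. On average the two forming bonds stand at 23% of their change in bond order. The pair stands at a synchronicity of 0.87 at the transition state. The saddle point also has a C7-N2 bond order of 1.33 at the transition state, a C3-C8 bond order of 2.52 and an N2-N4 bond order of 2.26. In the motion across the saddle point, C7-C3 makes up 52% of the stretching of the two forming bonds in the imaginary mode, and N4-C8 makes up 48% of the stretching of the two forming bonds in the imaginary mode. As to the position along the path, the blind forecast that the transition state would be early holds: the saddle point is early. Along the path the bonds change in one stage.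

Which way does charge flow? In the calculation, partner A has given up 0.16 e of charge at the transition state, and partner B has taken up 0.16 e of charge at the transition state. And the frontier orbitals? The gap from the HOMO of partner A to the LUMO of partner B at B3LYP-D3(BJ)/def2-SVP, 6.5 eV, and the gap from the HOMO of partner B to the LUMO of partner A at B3LYP-D3(BJ)/def2-SVP, 6.6 eV, are about the same.

What does it take to bring the partners into this geometry? The level is ωB97M-V/def2-TZVP//B3LYP-D3(BJ)/def2-SVP in the gas phase and the energies are given in electronic energy, unless something else is named; a barrier is counted from the complex of the two partners. Each partner has to be bent out of its own shape. The electronic distortion energy of partner B at B3LYP-D3(BJ)/def2-SVP in the gas phase, 11.6 kcal/mol, is smaller than that of partner A, 14.7 kcal/mol. Against that cost stands an electronic interaction energy of -15.4 kcal/mol between the two distorted partners at the transition state at B3LYP-D3(BJ)/def2-SVP in the gas phase. Beyond the saddle point lies the ring, with a reaction energy of -62.2 kcal/mol in electronic energy between the minima at the two ends of the path at ωB97M-V/def2-TZVP//B3LYP-D3(BJ)/def2-SVP in the gas phase.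

How high is the saddle point? The barrier in electronic energy above the complex of the two partners in the gas phase, always with the saddle point and the minima on both sides as optimised at B3LYP-D3(BJ)/def2-SVP, comes to 15.7 kcal/mol at B3LYP-D3(BJ)/def2-SVP, 16.1 kcal/mol at M06-2X/6-31G(d), 14.6 kcal/mol at PBE0-D3(BJ)/def2-SVP, 15.1 kcal/mol at PBE0-D3(BJ)/def2-TZVP and 17.3 kcal/mol at ωB97M-V/def2-TZVP. The blind forecast of 17.0 kcal/mol for the barrier in electronic energy above the complex of the two partners at ωB97M-V/def2-TZVP//B3LYP-D3(BJ)/def2-SVP in the gas phase lies 0.3 kcal/mol under the calculated value and counts as a hit.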